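`CC[c:4]1o[cH:8][cH:6][cH:7]1.Clc1ccccc1[CH:5]=[O:3]`

What changes in the addition of an aldehyde to this furan when the group on C5 is swapped from 2-chlorophenyl to acetoxymethyl?

Let us begin with what stays the same. Both reactions start from the same furan, `CC[c:4]1o[cH:8][cH:6][cH:7]1`, and both bring an aldehyde to it, with C5 as the aldehyde carbon and O3 as its oxygen. Two bonds form in each reaction. C4-C5 joins the ring carbon that carries the ethyl group to the aldehyde carbon, and C8-O3 joins the other ring carbon next to the furan oxygen to the aldehyde oxygen. C5-O3 drops to a single bond. Inside the furan ring, C4-C7 drops to a single bond, C6-C8 drops to a single bond, and C7-C6 rises to a double bond. In both members the reacting atoms form a ring of six atoms at the transition state, and its shape is exo.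

What differs is one group: 2-chlorophenyl in `Clc1ccccc1[CH:5]=[O:3]`, acetoxymethyl in `CC(=O)OC[CH:5]=[O:3]`. The two reactions as drawn are `CC[c:4]1o[cH:8][cH:6][cH:7]1.Clc1ccccc1[CH:5]=[O:3]>>CC[C@:4]12O[C@H:8]([CH:6]=[CH:7]1)[O:3][C@H:5]2c1ccccc1Cl` and `CC[c:4]1o[cH:8][cH:6][cH:7]1.CC(=O)OC[CH:5]=[O:3]>>CC[C@:4]12O[C@H:8]([CH:6]=[CH:7]1)[O:3][C@H:5]2COC(C)=O`. The group sits directly on C5, a reacting atom, and one bond away from O3. This leaves three questions. How high is each barrier? How far has each new bond come at the transition state? Where does each reaction end?

The level is ωB97M-V/def2-TZVP//B3LYP-D3(BJ)/def2-SVP in the gas phase, the energies are given in electronic energy and a barrier is counted from the separated molecules, unless something else is named. On the barrier, going from the 2-chlorophenyl member to the acetoxymethyl member raises the barrier in electronic energy above the separated molecules at ωB97M-V/def2-TZVP//B3LYP-D3(BJ)/def2-SVP in the gas phase by 1.9 kcal/mol, from 22.2 kcal/mol to 24.1 kcal/mol.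

Now for each member's transition state. By bond order is meant the Wiberg bond order in the IAO basis, by charge the IAO charge, at B3LYP-D3(BJ)/def2-SVP. On its place along the path, the transition state is central in both members.

The group stands on C5. The next bond to ask about is C4-C5, and with it the charges on the two furan carbons that take on new bonds. The two members are about the same in the share of its change in bond order that C4-C5 has made, the charge on C4 and the charge on C8, all at the transition state.

Then comes C8-O3, at the oxygen end of the aldehyde. How far has it come? The share of its change in bond order that C8-O3 has made at the transition state of the 2-chlorophenyl member, 51%, is larger than that at the transition state of the acetoxymethyl member, 42%. What charge does its oxygen carry? The charge on O3 at the transition state of the acetoxymethyl member, -0.49 e, is more negative than that at the transition state of the 2-chlorophenyl member, -0.46 e. The carbon that holds the group appears in the optimised structures as C5 with a charge of 0.10 e at the transition state of the 2-chlorophenyl member and as C5 with a charge of 0.12 e at the transition state of the acetoxymethyl member.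

Where does the step end? The reaction energy in electronic energy between the separate, relaxed molecules of the two sides at ωB97M-V/def2-TZVP//B3LYP-D3(BJ)/def2-SVP in the gas phase for the acetoxymethyl member, -0.8 kcal/mol, is lower than that for the 2-chlorophenyl member, 0.4 kcal/mol.

The two barriers can also be read from the geometry calculation itself, where the barrier in electronic energy above the separated molecules at B3LYP-D3(BJ)/def2-SVP in the gas phase for the 2-chlorophenyl member, 21.4 kcal/mol, and that for the acetoxymethyl member, 22.0 kcal/mol, are about the same.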